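`C[Si](C)(C)O[C:9]1=[CH:1][CH2:2][N:6]=[N:8][C@H:3]1C>>C[Si](C)(C)O/[C:9](=[CH:3]\C)[CH:1]=[CH2:2].[N:8]#[N:6]`

`C[C@@H:3]1[N:8]=[N:6][CH2:2][CH:1]=[C:9]1Cl>>C/[CH:3]=[C:9](\Cl)[CH:1]=[CH2:2].[N:8]#[N:6]`

The two reactions shown share their class: either one, taken from left to right as drawn, is a retro-Diels-Alder loss of dinitrogen from a 3,6-dihydropyridazine to a diene.

One change separates the two drawings: the trimethylsiloxy member carries a trimethylsiloxy group where the chloro member carries a chlorine atom. Note for later, left-hand side: each member is one molecule, a six-membered ring with two neighbouring nitrogens in it. In ring order the atoms run C9, C1, C2, N6, N8, C3, and back to C9, with a double bond at C9-C1 and another at N6-N8. Right-hand side: two molecules, dinitrogen and an open-chain diene whose chain runs C2, C1, C9, C3. The same bonds change in both members. C3-N8 and C2-N6 break. C3-C9 rises to a double bond, and C1-C2 rises to a double bond. C9-C1 drops to a single bond. N6-N8, double on the left, is the triple bond of dinitrogen on the right. The changed group sits on C9 on both sides, attached through oxygen in the trimethylsiloxy member and directly as chlorine in the chloro member. C9 is itself an atom whose bonds change. C3-C9 and C9-C1 both end on it. C9 stands next to C3, where C3-N8 breaks, and two bonds from C2, where C2-N6 breaks.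

Only the level changes; the reaction energies stay electronic and in the gas phase; a difference of 1.0 kcal/mol or less is too close to call; above that, the lower reaction energy is the more negative or less positive one; the same structures, those optimised at B3LYP-D3(BJ)/def2-SVP, are used at both levels; a reaction energy is, for both members, the difference between the separate, relaxed molecules of the two sides, left-hand side subtracted from right-hand side.

For the reaction energy at B3LYP/def2-SVP the calculation returns -34.8 kcal/mol for the trimethylsiloxy member and -38.4 kcal/mol for the chloro member; the chloro member's reaction energy is the lower of the two, by 3.6 kcal/mol.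

The trimethylsiloxy member has a reaction energy of -32.0 kcal/mol at B3LYP-D3(BJ)/def2-SVP, the chloro member one of -33.9 kcal/mol, so that the chloro member lies 1.9 kcal/mol lower.

The chloro member's reaction energy less the trimethylsiloxy member's equals the energy of an exchange on paper, in which the chloro member's reaction runs forwards and the trimethylsiloxy member's backwards.

Between B3LYP/def2-SVP and B3LYP-D3(BJ)/def2-SVP the shifts in reaction energy are +2.8 kcal/mol for the trimethylsiloxy member, +4.5 kcal/mol for the chloro member; the difference between the two changes by 1.7 kcal/mol, from -3.6 kcal/mol to -1.9 kcal/mol.

From 253 reactions of this class 315 pairs were formed and counted: 0.4 kcal/mol is the median size of a difference's change, 4.3 kcal/mol that of a reaction energy's shift; in eight pairs out of ten the change is 0.9 kcal/mol or less; for the 237 pairs that can be ranked at B3LYP/def2-SVP, the ranking at B3LYP-D3(BJ)/def2-SVP is the same in 217, reversed in none and too close to call in 20; this pair was itself counted for the class.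

Given a further pair from this class, take the difference as it stands at B3LYP/def2-SVP and use that value at B3LYP-D3(BJ)/def2-SVP: eight pairs out of ten stay within 0.9 kcal/mol; the ranking is kept in 217 of 237 ranked pairs; for a single reaction energy the median shift is 4.3 kcal/mol: at least twice a difference's 0.4 kcal/mol; the 0.9 kcal/mol reflects how the differences scatter, not how accurate either level is.

This pair's own difference changes by 1.7 kcal/mol between the two settings, outside the rule's 0.9 kcal/mol; and the chloro member keeps the lower reaction energy from B3LYP/def2-SVP to B3LYP-D3(BJ)/def2-SVP.

How often such an estimate holds was counted on some computed cases of the class; for further cases it may hold less often.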